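How far along its path does the saddle point of this step lie, and where does that place it among the steps of its class?

In the structures of `CO[C:8]1=[C:6](C=O)[C@H:7]2CC[C@@H:4]1[C:3]2=[O:5]>>CO[C:8]1=[CH:4]CC[CH:7]=[C:6]1C=O.[C-:3]#[O+:5]`, a methoxy group sits on C8 and a formyl group sits on C6, and C8 and C6 are joined by the ring double bond of the ketone. Neither C8 nor C6 carries a hydrogen. C7 is bonded to C6, so the formyl group stands next to C7. C4 is bonded to C8, so the methoxy group stands next to C4. C7 and C4 each carry one hydrogen and one methylene carbon, and these two methylene carbons are bonded to each other. C3 is a carbonyl carbon, double-bonded to O5 and single-bonded to C7 and C4, and it bears no further group. The reactant is bicyclic: C8, C6, C7, the two methylene carbons and C4 make a six-membered ring, and C3 links C7 to C4 as a bridge of one atom. That bridge closes two five-membered rings as well, one through C6 and C8, the other through the two methylene carbons.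

The step drawn here, read from left to right, is a cheletropic loss of carbon monoxide from a cyclic ketone to a diene.

The departing fragment is C3 with O5, and it appears on the right as `[C-:3]#[O+:5]`. The bonds C7-C3 and C4-C3 break. No pair of atoms that is unbonded in the ketone is bonded in the products. C3-O5 is drawn double in the ketone and triple in carbon monoxide. In the six-membered ring, C7-C6 rises to a double bond, C8-C4 rises to a double bond, and C6-C8 drops to a single bond. The organic product is the diene `CO[C:8]1=[CH:4]CC[CH:7]=[C:6]1C=O`, a six-membered ring whose two double bonds are joined through C6-C8. The methoxy group stays on C8 and the formyl group stays on C6, the two inner carbons of the diene. C4 and C7 are its two ends, each with its hydrogen and each bonded to a methylene carbon. The two bonds that break differ in their surroundings as drawn: C7-C3 has the formyl-bearing C6 next to C7, and C4-C3 has the methoxy-bearing C8 next to C4.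

At B3LYP-D3(BJ)/def2-SVP in the gas phase: electronic energies, counted from the minimum at the reactant end of the path; a bond's progress is the share made of its change in Wiberg bond order between the path's two ends. 34.5 kcal/mol is the barrier, +8.7 kcal/mol the reaction energy. The saddle point in numbers: C7-C3 1.94 Å (bond order 0.48) and C4-C3 2.37 Å (bond order 0.26). 60%: so far, on the mean, the two breaking bonds have come at the saddle point; over 333 steps of the class, computed alike, the median is 58%, and the middle eight tenths run from 56% to 60%: this step lies at the upper edge of that span, within a point of its end. Cut in two at their median reaction energy, +28.4 kcal/mol, these steps stand so: the less uphill half has its saddle points at a median of 57%, the other half at 58%: within a point of each other: in this class the two halves do not part; this step is of the less uphill half. From class to class: of the 87 classes computed alike, the third whose median reaction energies are the most downhill (-107.9 kcal/mol to -31.5 kcal/mol) has its classes' saddle points at a median of 27%, the middle third 39%, the third at the uphill end (-9.5 kcal/mol to +39.7 kcal/mol) 51%; this step's class, at +28.4 kcal/mol, is of the last third; for related steps textbooks know this direction, the more downhill the earlier the saddle point, as the Hammond postulate. A next step of this step's class has 2 points to allow for around the class's median: eight of ten or more of its steps keep within that.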